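A forecaster worked from the drawn structures alone, with the bonds that change, the level, the medium and the question in hand; no number of the calculation was in view. The reaction as drawn is `C[C:4]([CH3:5])=[C:6](C)/[CH:8]=[N:2]/c1cc(F)cc(F)c1>>C[C:4](=[CH2:5])/[C:6](C)=[CH:8]\[NH:2]c1cc(F)cc(F)c1`. As drawn, from left to right, this step is a [1,5] sigmatropic shift of hydrogen from a methyl group, cis to the imine carbon and facing the lone pair of nitrogen, to the nitrogen of a 1-azadiene, giving a dienamine.

In the reactant, H5 sits on C5, a methyl carbon attached to C4. C4 and C6 share a double bond, C6 and C8 a single bond, and C8 and N2 a double bond. N2 carries the difluorophenyl ring. C6 bears a methyl group, and C4 bears a second methyl group besides C5. In the product, the former H5 stands on N2 and C5 is a terminal methylene carbon. H5-N2 forms and H5-C5 breaks. C5-C4 rises to a double bond, C6-C8 rises to a double bond, C4-C6 drops to a single bond and C8-N2 drops to a single bond.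

The forecaster reasoned that a strong carbon-hydrogen bond would have to break while the hydrogen stayed only partly bound at both ends. Bending the conjugated chain into a cycle should also cost some conjugation. Nitrogen was thought to be a better hydrogen acceptor through its lone pair. The forecaster expected the aryl ring and its fluorines to help a little in the same direction. The barrier was therefore expected to lie somewhat below that of the all-carbon case. The forecaster judged the bonds traded between the two sides to be roughly balanced, so the transition state should lie close to midway. The hydrogen would then be nearly equidistant between C5 and N2, with both bonds stretched. The forecaster expected H5-N2 to come out a little shorter than H5-C5 because a nitrogen-hydrogen bond would have the shorter equilibrium length.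

Unless the sentence names something else, read every energy as electronic energy at ωB97M-V/def2-TZVP on geometries from B3LYP-D3(BJ)/def2-SVP in the gas phase and every barrier as measured from the reactant at its lowest located minimum. For the step as a whole, the calculation has a reaction energy of 2.6 kcal/mol between the reactant and the product, each at its lowest located minimum, in electronic energy at ωB97M-V/def2-TZVP//B3LYP-D3(BJ)/def2-SVP in the gas phase. The climb to the saddle point comes out as a 30.6 kcal/mol barrier above the reactant at its lowest located minimum, in electronic energy at ωB97M-V/def2-TZVP//B3LYP-D3(BJ)/def2-SVP in the gas phase. The blind forecast of 33.0 kcal/mol for the barrier in electronic energy above the reactant at its lowest located minimum at ωB97M-V/def2-TZVP//B3LYP-D3(BJ)/def2-SVP in the gas phase proved 2.4 kcal/mol too high. The path has a single stage, and the saddle point on it has a single imaginary frequency of 1816i cm-1. Of the stretching of the two forming and breaking bonds in the imaginary mode, H5-N2 makes up 53%.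

In the optimised structures, the reactant has H5-C5 measuring 1.10 Å at the reactant end of the path, and the saddle point has H5-C5 measuring 1.38 Å at the transition state. The forecast of 1.40 Å for H5-C5 proved 0.02 Å too long, which counts as a hit. The product has H5-N2 measuring 1.01 Å at the product end of the path, and the saddle point has H5-N2 measuring 1.33 Å at the transition state. The forecast of 1.35 Å for H5-N2 proved 0.02 Å too long, which counts as a hit.

By bond order is meant the Wiberg bond order in the IAO basis, by charge the IAO charge, at B3LYP-D3(BJ)/def2-SVP. How far has each bond come at the saddle point? In the heavy-atom chain, the calculation has a bond order of 1.34 for C5-C4 at the transition state and a bond order of 1.37 for C6-C8. Beside them stand a bond order of 1.38 for C4-C6 and a bond order of 1.45 for C8-N2. The two bonds to hydrogen show a bond order of 0.43 for H5-N2 and a bond order of 0.45 for H5-C5. H5-N2 has covered 49% of the way to its product bond order. H5-C5 has covered 52% of the way to its product bond order. The two forming and breaking bonds have made 50% of their change in bond order on average. The blind forecast that the transition state would be central holds: this is a central transition state.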